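What separates the two barrier figures a paper can quote for a step like this one, and what margin do I keep on the next step of its kind?

Look at the groups around the reacting atoms in `C/[CH:4]=[N:7]\C[CH2:2][O:5]O>>C[CH:4]([N:7]1C[CH2:2]1)[O:5]O`: C4 is a carbon carrying a methyl group and a hydrogen, joined by a double bond to N7; C2 is a methylene carbon carrying a hydroperoxy group through O5; one further methylene carbon, without a label, links C2 to N7. The steps classed with this one are steps that start from one molecule, taken from a public data set and computed anew; they share one pattern of bonds with it: a carbon-nitrogen bond forms, a carbon-oxygen bond forms, a carbon-oxygen bond breaks and a carbon-nitrogen double bond becomes a single bond. The class takes in which changing bonds share an atom and leaves out all else in a structure; in size the members go up to 9 non-hydrogen atoms.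

The reactant is an open-chain imine whose nitrogen substituent ends in a hydroperoxide. Four bonds change. C2-O5 breaks. C4-O5 forms. C2-N7 forms. C4-N7 drops to a single bond. What is new in the product is a three-membered ring, an aziridine, made of N7, C2 and the unlabelled methylene carbon. N7 now bears C4 as its substituent outside that ring, and C4 now bears the methyl group, a hydrogen, N7 and the hydroperoxy group through O5.

The two barriers told here count from the minimum at the reactant end of the path; in this class one molecule passes through the saddle point; all at B3LYP-D3(BJ)/def2-SVP in the gas phase, the geometries and harmonic frequencies too. To the electronic barrier is added the change in zero-point energy, the energy that a molecule's vibrations keep even at absolute zero. This step's barrier: 71.9 kcal/mol in electronic energy, 69.9 kcal/mol with zero-point energy; the correction is -2.0 kcal/mol. Counted over 64 of the class's steps, the correction has a median of -2.2 kcal/mol; the middle four fifths reach from -3.2 kcal/mol to -1.3 kcal/mol; the step told here lies inside that range. With only the electronic barrier of a further step in hand: take off 2.2 kcal/mol, keep 1.0 kcal/mol as margin; at least four of five counted steps lay inside. 71.9 kcal/mol less 2.2 kcal/mol leaves 69.7 kcal/mol; computed: 69.9 kcal/mol; the gap, 0.2 kcal/mol, lies inside the margin.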